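How does this molecule come apart, and how high is the climb?

Let us read the drawing together: `CS[C:3](=[S:2])[O:7][C@@H:6](CCc1ccco1)[CH3:5]>>CS[C:3]([SH:2])=[O:7].c1coc(CC[CH:6]=[CH2:5])c1`. C6 carries O7, one hydrogen, a two-carbon chain ending in a furan ring, and the methyl carbon C5, which holds H5. O7 leads to C3, and C3 bears the doubly bonded S2 and a second sulfur with a methyl group on it. One bond forms, H5-S2, and two break, H5-C5 and C6-O7. On the way C5-C6 rises to a double bond, O7-C3 rises to a double bond, and C3-S2 drops to a single bond. At the transition state the reacting atoms form a ring of six atoms: H5, S2, C3, O7, C6 and C5.

The step drawn here, read from left to right, is a Chugaev elimination.

The forecaster reasoned that C5 and C6 carried no substituent able to stabilize a developing charge strongly, so the path should run in one stage. It reasoned that S2 was already well placed to take H5. The forecaster expected H5-S2 to change before C6-O7, because O7 should stay stabilized by conjugation with the thiocarbonyl until H5 had moved. The height of the barrier was thought to hinge on how readily S2 would accept hydrogen and how weak C6-O7 would be. With hydrogen transfer balanced against a partly stretched carbon-oxygen bond, the transition state should lie midway between the two ends.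

Now we can walk along the path, with two conventions in mind. For the energies, unless something else is named, barriers are counted from the minimum at the reactant end of the path and given in electronic energy, in the gas phase, at B3LYP-D3(BJ)/def2-SVP. For the bonds, the bond orders are of Wiberg's kind, in the IAO basis.

Watch H5-S2, H5-C5 and C6-O7 on the climb: 25% into the stretch of the path in which the bonds change, the electronic energy at B3LYP-D3(BJ)/def2-SVP in the gas phase stands at 25.2 kcal/mol above the minimum at the reactant end of the path; H5-S2 is 2.16 Å long (bond order 0.08), H5-C5 is 1.10 Å long (0.85), C6-O7 is 1.79 Å long (0.66).

Where does the transition state lie? 61% of the stretch of the path in which the bonds change lies before the transition state. The blind forecast that the transition state would be central holds: early or late is judged here by the bond orders: on average the three forming and breaking bonds have come 47% of their way at the transition state (early under 40%, late over 60%), which makes it central; the place on the way, in per cent of the stretch, is a second measure.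

The climb to that saddle point comes out as a barrier that comes to 41.5 kcal/mol in electronic energy above the minimum at the reactant end of the path at ωB97M-V/def2-TZVP//B3LYP-D3(BJ)/def2-SVP in the gas phase. Its counterpart on the path itself is a barrier that comes to 33.9 kcal/mol in electronic energy above the minimum at the reactant end of the path at B3LYP-D3(BJ)/def2-SVP in the gas phase. The blind forecast of 33.0 kcal/mol for the barrier in electronic energy above the minimum at the reactant end of the path at B3LYP-D3(BJ)/def2-SVP in the gas phase proved 0.9 kcal/mol too low, which counts as a hit.

Do the bonds change together or one after the other? Along the path H5-C5 lags behind C6-O7, and along the path H5-C5 and H5-S2 change together. Bond by bond, C6-O7 is half changed at 47% of the stretch of the path in which the bonds change, H5-C5 is half changed at 67% of that stretch and H5-S2 is half changed at 69% of that stretch. The blind forecast that H5-S2 would change before C6-O7 along the path does not hold: along the path C6-O7 changes before H5-S2. As for the shape of the path, the forecast that the path would run in one stage holds: along the path the bonds change in one stage.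

Now look again at H5-S2, H5-C5 and C6-O7: 95% into the stretch of the path in which the bonds change, the electronic energy at B3LYP-D3(BJ)/def2-SVP in the gas phase stands at 19.7 kcal/mol above the minimum at the reactant end of the path; H5-S2 is 1.37 Å long (bond order 0.88), H5-C5 is 1.85 Å long (0.08), C6-O7 is 2.36 Å long (0.04).

The point at 95% of that stretch is not the path's end: its energy stands 9.9 kcal/mol above the minimum at the product end of the path. The step carries a 9.8 kcal/mol reaction energy in electronic energy between the minima at the two ends of the path at B3LYP-D3(BJ)/def2-SVP in the gas phase.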